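`[C@H]12CC=C([C@H]([CH:8]=[O:3])[C@@]2(C)CCCC1(C)C)/C=C/C#N.C1(N(C)[C:6]SC=1C)C.CO`

How long is the new bond between the carbene carbon C6 and the aldehyde carbon C8 at the transition state of this step, and what is the barrier? The reaction as drawn is `[C@H]12CC=C([C@H]([CH:8]=[O:3])[C@@]2(C)CCCC1(C)C)/C=C/C#N.C1(N(C)[C:6]SC=1C)C.CO>>C1CCC(C)([C@H]2[C@@]1(C)[C@@H]([C@@H:8]([O-:3])[c:6]1sc(c([n+]1C)C)C)C(=CC2)/C=C/C#N)C.CO`. What happens here is an addition of an N-heterocyclic carbene to an aldehyde, with methanol beside the oxygen.

The substrate has two fused six-membered rings. One ring holds a carbon-carbon double bond, and one alkene carbon carries a chain ending in the cyano group. The aldehyde group stands on the ring carbon next to that alkene carbon, and the other ring neighbour of this carbon is a quaternary carbon with a methyl group. C8 bears one hydrogen and is double-bonded to O3. The trimethylthiazolylidene is a five-membered ring of sulfur, nitrogen and three carbons. Its C6 stands between the sulfur and the methylated nitrogen and has two bonds.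

In this answer, GFN2-xTB provided the Wiberg bond orders. Comparing the two sides of the drawing, C8-C6 forms and no bond breaks. C8-O3 falls to a single bond. In the product, O3 bears a formal negative charge and the ring nitrogen a formal positive charge. Methanol is drawn unchanged on both sides.

What is the length of C8-C6 in the transition state, and what bond orders do C8-C6 and C8-O3 have there? The optimised structure shows C8-C6 at 2.17 Å at the saddle, C8-C6 with a bond order of 0.32 and C8-O3 with a bond order of 1.64. For comparison, the computation gives C8-C6 measuring 1.54 Å at the end of the path.

Now the energy. For this answer, the scale is gas-phase free energy (1 atm, 298 K, Grimme's treatment of low modes), from the minimum at the start of the path; at the start of the path the molecules lie together as a single complex. Both energies and geometries rest on OrbMol v2, a neural network potential. The potential imitates ωB97M-V with def2-TZVPD. Every electronic energy holds a correction from a small network taught on related steps at the potential's target DFT level. How high is the transition state? The computation shows a barrier of 11.9 kcal/mol. And the product side? The step comes out with a 0.1 kcal/mol reaction energy from the first minimum to the last, where the products remain together as one complex. The start is one located arrangement of the partners, in one conformer, which need not be the lowest. A hydrogen bond that is not drawn joins a hydroxyl hydrogen of the methanol to O3 at all three points. The thermal terms come from the potential without the correction.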